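To the forecaster, the first thought on seeing `[H]/[N:6]=[C:5](/C=C)[C:4](=C)[CH2:2][NH2:9]` was a fragmentation through a cyclic transition state. The drawn structures give the ground for that reading. The atoms H9, N9, C2, C4, C5 and N6 follow one another along the chain, and the products are `[NH:9]=[CH2:2]` and `C=C[C:5]([NH2:6])=[C:4]=C`. H9 sits on the amine nitrogen N9 in the reactant and on N6 in the product. In the drawn change N6-H9 forms, N9-H9 breaks and C2-C4 breaks. C2-N9 rises to a double bond, C5-C4 rises to a double bond, and C5-N6 drops to a single bond. C4 keeps its terminal methylene double bond, so it ends as the middle carbon of a cumulated diene that carries an amino group and a vinyl group on C5.

The forecaster reasoned that the vinyl group on C5 should neither help nor hurt, since it would stay conjugated on both sides of the step. It thought that the lone pair on N6 should take up a hydrogen readily, and that an amine nitrogen would give one up with less effort than a carbon would. Against this, the forecaster judged the cumulated diene and the small imine to be products of limited stability, so that the step should cost energy. From that the forecaster inferred a barrier in keeping with an energy-consuming fragmentation of this type. It also expected a transition state leaning toward the products, with the carbon-carbon bond already stretched and with the hydrogen past the midpoint of its transfer to N6. The transition state was therefore guessed to be late.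

The geometry comes before the energy. In the optimised saddle point the reacting atoms form a ring of six atoms, and the path runs in one stage. The carbon-carbon bond starts as C2-C4 measuring 1.52 Å at the reactant end of the path and appears at the saddle point as C2-C4 measuring 2.15 Å at the transition state. The forecast of 2.20 Å for C2-C4 came out 0.05 Å too long, which counts as a hit. The hydrogen in flight lies between the two nitrogen atoms, and the computed structure has N6-H9 measuring 1.22 Å. On this distance, the forecast of 1.25 Å for N6-H9 came out 0.03 Å too long, which counts as a hit. For the two bonds to hydrogen set side by side, N9-H9 at the transition state, 1.38 Å, is longer than N6-H9, 1.22 Å.

How far each bond has travelled is a question of bond orders, and by bond order is meant the Wiberg bond order in the IAO basis, by charge the IAO charge, at B3LYP-D3(BJ)/def2-SVP. In these terms N6-H9 has made 60% of its change in bond order at the transition state, and N9-H9 has made 63% of its change in bond order. For the carbon-carbon bond, C2-C4 has made 62% of its change in bond order. The calculation also returns a synchronicity of 0.99 at the transition state, and on average the three forming and breaking bonds stand at 62% of their change in bond order at the transition state. As to where the saddle point lies along the path: the blind forecast that the transition state would be late holds: the saddle point is late.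

The energies remain, and here energies are given in electronic energy at ωB97M-V/def2-TZVP//B3LYP-D3(BJ)/def2-SVP in the gas phase, unless something else is named, and a barrier is counted from the minimum at the reactant end of the path. Between the two ends of the path the calculation finds a reaction energy in electronic energy between the minima at the two ends of the path at ωB97M-V/def2-TZVP//B3LYP-D3(BJ)/def2-SVP in the gas phase that comes to 34.7 kcal/mol. Two further functionals give a view of the spread: one yields a barrier of 53.8 kcal/mol in electronic energy above the minimum at the reactant end of the path at B3LYP-D3(BJ)/def2-SVP in the gas phase. Another yields a barrier of 59.7 kcal/mol in electronic energy above the minimum at the reactant end of the path at M06-2X/def2-TZVP//B3LYP-D3(BJ)/def2-SVP in the gas phase. The reference value for this step is a barrier of 61.5 kcal/mol in electronic energy above the minimum at the reactant end of the path at ωB97M-V/def2-TZVP//B3LYP-D3(BJ)/def2-SVP in the gas phase. The blind forecast of 45.0 kcal/mol for the barrier in electronic energy above the minimum at the reactant end of the path at ωB97M-V/def2-TZVP//B3LYP-D3(BJ)/def2-SVP in the gas phase came out 16.5 kcal/mol too low.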